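In `C[N-:8][N+:3]#[C:9]C(F)(F)F.Clc1ccccc1C[C:7]#[CH:1]>>C[n:8]1[n:3][c:9](C(F)(F)F)[cH:1][c:7]1Cc1ccccc1Cl`, a methyl group sits on N8 and a trifluoromethyl group on C9, the carbon at the other end of the chain N8, N3, C9. On the other partner, C1 carries a hydrogen, and C7 carries a methylene group that leads to a benzene ring, with a chlorine on the ring carbon next to the one holding that methylene.

As drawn, from left to right, this step is a 1,3-dipolar cycloaddition of a nitrile imine to an alkyne.

What are the two molecules on the left? `C[N-:8][N+:3]#[C:9]C(F)(F)F` is the nitrile imine: a chain of three atoms with a formal negative charge on N8, a formal positive charge on N3, and a triple bond between N3 and C9. `[CH:1]#[C:7]Cc1ccccc1Cl` is the alkyne, with its triple bond between C7 and C1 and with C1 at the end of the molecule.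

What stands on the right? `C[n:8]1[n:3][c:9](C(F)(F)F)[cH:1][c:7]1Cc1ccccc1Cl` is one molecule, a pyrazole: a ring of five atoms, two of them neighbouring nitrogens. The ring runs N8, N3, C9, C1, C7 and back to N8. It is drawn with no formal charge.

Which bonds are new? C9-C1 forms at one end of the alkyne, and N8-C7 forms at the other. The new bond N8-C7 joins the nitrogen with the methyl group to the carbon with the methylene group. The new bond C9-C1 joins the carbon with the trifluoromethyl group to the carbon with the hydrogen.

Which bonds are gone? No pair of atoms bonded on the left comes apart on the right. Both triple bonds are gone: C9-N3 and C1-C7 are drawn triple on the left and stand as ring bonds on the right.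

The energies are electronic, in the gas phase; one set of geometries, optimised at B3LYP-D3(BJ)/def2-SVP, serves both levels; reaction energies are differences between the separate, relaxed molecules of the two sides. From M06-2X/def2-TZVP to ωB97M-V/def2-TZVP this step's reaction energy goes from -115.7 kcal/mol to -119.4 kcal/mol, a shift of -3.7 kcal/mol. Over 384 counted steps of this class, the shift has its median at -4.0 kcal/mol; -5.1 kcal/mol to -3.1 kcal/mol holds eight of ten; this step, one of those counted, lies inside that span. As to a further step of the class, the estimate of the reaction energy at ωB97M-V/def2-TZVP is the value at M06-2X/def2-TZVP less 4.0 kcal/mol, give or take 1.1 kcal/mol (how far the span above reaches from its median); the margin tells how well the one level can stand in for the other in this class, not how accurate either is. On this step: -115.7 kcal/mol less 4.0 kcal/mol gives -119.7 kcal/mol; at ωB97M-V/def2-TZVP the calculation gives -119.4 kcal/mol, a gap of 0.3 kcal/mol, inside the margin.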